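How high is the barrier when the radical carbon of the substrate bonds to the terminal carbon of the phenyl vinyl sulfone? The step as drawn: `O(C)c1ccccc1OC[C@@H]1N(CCS1)C(=O)[CH2:2].c1cccc(c1)S(=O)(=O)[CH:4]=[CH2:1]>>S([CH:4][CH2:1][CH2:2]C(N1[C@H](SCC1)COc1ccccc1OC)=O)(=O)(c1ccccc1)=O`.

The step is an attack of a carbon radical on an alkene that bears an acceptor group.

The substrate first. C2 is a methylene radical carbon attached to a carbonyl carbon, and that carbonyl carbon is bonded to a ring nitrogen. The ring has five members and holds a sulfur atom as well. Its carbon between nitrogen and sulfur carries a methylene group, linked through oxygen to a benzene ring with a methoxy group on the neighbouring ring carbon.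

Now the sulfone. C1 is the terminal methylene of the alkene, and C4 is the alkene carbon that bears the sulfonyl group with its phenyl ring. One bond forms, C2-C1, and C1-C4 becomes a single bond. No bond breaks as drawn. In the product C4 is the radical carbon, right next to sulfur.

How close are C2 and C1 in the transition state, and how much has C1-C4 stretched there? The calculation gives C2-C1 measuring 2.20 Å at the saddle point and C1-C4 at 1.36 Å at the saddle. Beside these stand C1-C4 at 1.32 Å at the reactant end, C1-C4 at 1.49 Å at the product end of the path and C2-C1 at 1.54 Å in the path's last minimum.

Now the height of the climb. Values are gas-phase electronic energy, counted from the complex of both partners. The origin of structures and energies is OrbMol v2 (a neural network potential). This step has an 8.9 kcal/mol barrier. And where does the step end? It comes out with a reaction energy of -22.8 kcal/mol, between the minima at either end. One conformer and arrangement of the partners was followed, and a lower one may exist. The potential was built to copy ωB97M-V in def2-TZVPD.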